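`[cH:2]1[cH:11][n:8][n:3][cH:7][n:5]1.CO/[CH:6]=[CH:1]/C#N`

In the structures as drawn, a methoxy group sits on C6 and a cyano group on C1 of the alkene, and each of these two carbons also bears one hydrogen: `[cH:2]1[cH:11][n:8][n:3][cH:7][n:5]1.CO/[CH:6]=[CH:1]/C#N>>CO[C@H:6]1[C@@H:11]2[CH:2]=[N:5][C@@H:7]([N:3]=[N:8]2)[C@@H:1]1C#N`. The step drawn here, read from left to right, is a Diels-Alder reaction of an azine with an alkene. The azine `[cH:2]1[cH:11][n:8][n:3][cH:7][n:5]1` is a six-membered ring of three carbon and three nitrogen atoms, read round as C2, C11, N8, N3, C7 and N5, with one hydrogen on each carbon and no other substituent. C11 has C2 and N8 as its ring neighbours, and C7 has N3 and N5. C11 and C7 stand opposite each other in the ring. N8 and N3 are directly bonded, and N5 stands alone between C7 and C2. The alkene `CO/[CH:6]=[CH:1]/C#N` offers the double bond C6-C1. Two bonds form: C11-C6 joins the methoxy-bearing carbon to the ring, and C7-C1 joins the cyano-bearing carbon to it. C6-C1 drops to a single bond. Within the ring, C2-C11, C11-N8, N3-C7 and C7-N5 each drop to a single bond, and N8-N3 and C2-N5 each rise to a double bond. The product is bicyclic: C11 and C7 are its bridgeheads, each bearing one hydrogen, and three two-atom bridges link them, namely N8-N3, C2-N5 and C6-C1. The methoxy group now stands on the saturated carbon C6, bonded to C11, and the cyano group on the saturated carbon C1, bonded to C7. Both barriers are electronic energies in the gas phase, counted from the separated molecules, on geometries from B3LYP-D3(BJ)/def2-SVP. This step's barrier reads 34.1 kcal/mol at B3LYP/def2-SVP and 24.4 kcal/mol at B3LYP-D3(BJ)/def2-SVP, a move by -9.7 kcal/mol. Eight of ten of the 221 steps of its class computed alike show a move between -12.2 kcal/mol and -9.5 kcal/mol, with a median of -10.9 kcal/mol: this step lies inside that span. Add the class's median to a barrier at B3LYP/def2-SVP: in eight of ten or more of these steps the sum lay within 1.4 kcal/mol of the barrier at B3LYP-D3(BJ)/def2-SVP; on a next step of the class allow for as much. Tried on this step: 23.2 kcal/mol expected, 24.4 kcal/mol found at B3LYP-D3(BJ)/def2-SVP: off by 1.2 kcal/mol, inside the allowance.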